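What do people mean by "the barrier" of this rearrangement, if one saddle point can carry several different numbers?

Let us start from the drawing and take it slowly. The reactant is `Clc1cccc([C@H:8]([CH:3]=[CH2:9])[O:2][C:4](C(Cl)(Cl)Cl)=[NH:7])c1`. C8 carries the chlorophenyl ring, the alkene carbon C3 and the oxygen O2. O2 is bonded to C4, which carries the trichloromethyl group and the double bond to N7. At the other end of the alkene sits C9, a methylene end. As drawn, the step is `Clc1cccc([C@H:8]([CH:3]=[CH2:9])[O:2][C:4](C(Cl)(Cl)Cl)=[NH:7])c1>>Clc1cccc(/[CH:8]=[CH:3]\[CH2:9][NH:7][C:4](C(Cl)(Cl)Cl)=[O:2])c1`.

As drawn, from left to right, this step is a [3,3]-sigmatropic rearrangement of an allylic imidate to an amide (the Overman type).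

Now compare the two sides. N7-C9 forms and O2-C8 breaks. C4-O2 rises to a double bond and C8-C3 rises to a double bond, while N7-C4 drops to a single bond and C3-C9 drops to a single bond. The reacting atoms form a ring of six atoms, and at the transition state that ring is a chair.

How high should the climb be? The forecaster reasoned that delocalization around the ring would only partly repay the stretched bonds. It reasoned that the aryl ring on C8 would lower the cost by carrying the positive character developing there. It expected the placement of that aryl group to push the cost back up. For the overall energy, the forecaster reasoned that the amide would be more stable than the imidate. It expected a further gain from the alkene conjugated with the aryl ring, and it thought that the cis geometry would offset part of that gain.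

One convention comes ahead of any energy: the level is ωB97M-V/def2-TZVP//B3LYP-D3(BJ)/def2-SVP in the gas phase and the energies are given in electronic energy, unless something else is named; a barrier is counted from the reactant at its lowest located minimum.

The calculation places the saddle point at a barrier of 35.5 kcal/mol in electronic energy above the reactant at its lowest located minimum at ωB97M-V/def2-TZVP//B3LYP-D3(BJ)/def2-SVP in the gas phase.

The blind forecast of 30.0 kcal/mol for the barrier in electronic energy above the reactant at its lowest located minimum at ωB97M-V/def2-TZVP//B3LYP-D3(BJ)/def2-SVP in the gas phase lies 5.5 kcal/mol under the calculated value.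

That figure counts bare electronic energy; the other kinds come one at a time. Zero-point energy comes in with a barrier of 34.6 kcal/mol in electronic energy with zero-point energy above the reactant at its lowest located minimum at ωB97M-V/def2-TZVP//B3LYP-D3(BJ)/def2-SVP in the gas phase. Enthalpy then stands at a barrier of 34.0 kcal/mol in enthalpy above the reactant at its lowest located minimum at ωB97M-V/def2-TZVP//B3LYP-D3(BJ)/def2-SVP in the gas phase. Free energy puts the saddle point at a barrier of 37.5 kcal/mol in free energy (harmonic, 1 atm) above the reactant at its lowest located minimum at ωB97M-V/def2-TZVP//B3LYP-D3(BJ)/def2-SVP in the gas phase. With the low modes after Grimme, the count is a barrier of 36.0 kcal/mol in free energy (low modes after Grimme, 1 atm) above the reactant at its lowest located minimum at ωB97M-V/def2-TZVP//B3LYP-D3(BJ)/def2-SVP in the gas phase.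

The standard state of a free energy for a dissolved species is the reference concentration at which that species is counted, the molar scale in place of a gas pressure. On the molar scale, the harmonic treatment gives a barrier of 37.5 kcal/mol in free energy (harmonic, 1 M) above the reactant at its lowest located minimum at ωB97M-V/def2-TZVP//B3LYP-D3(BJ)/def2-SVP in the gas phase. The low-mode treatment on that scale gives a barrier of 36.0 kcal/mol in free energy (low modes after Grimme, 1 M) above the reactant at its lowest located minimum at ωB97M-V/def2-TZVP//B3LYP-D3(BJ)/def2-SVP in the gas phase.

And if the count starts where the path itself starts? Then comes a barrier of 34.7 kcal/mol in electronic energy above the minimum at the reactant end of the path at ωB97M-V/def2-TZVP//B3LYP-D3(BJ)/def2-SVP in the gas phase.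

Last, where does the step lead?

The step leads to a reaction energy in electronic energy between the minima at the two ends of the path at ωB97M-V/def2-TZVP//B3LYP-D3(BJ)/def2-SVP in the gas phase that comes to -18.3 kcal/mol. It also has a reaction energy in electronic energy between the minima at the two ends of the path at B3LYP-D3(BJ)/def2-SVP in the gas phase that comes to -23.2 kcal/mol. It has as well a reaction energy in electronic energy between the separate, relaxed molecules of the two sides at ωB97M-V/def2-TZVP//B3LYP-D3(BJ)/def2-SVP in the gas phase that comes to -17.2 kcal/mol. The blind forecast of -18.0 kcal/mol for the reaction energy in electronic energy between the separate, relaxed molecules of the two sides at ωB97M-V/def2-TZVP//B3LYP-D3(BJ)/def2-SVP in the gas phase lies 0.8 kcal/mol under the calculated value and counts as a hit.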